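Start with the drawing, and look at what sits on each reacting atom: `Cl[C:3](=[CH2:5])[CH:8]=[O:6].C1C[CH:7]=[CH:2]O1>>Cl[C:3]1=[CH:8][O:6][C@H:7]2CCO[C@H:2]2[CH2:5]1`.

Take the left-hand molecule, `[CH2:5]=[C:3](Cl)[CH:8]=[O:6]`. What does C3 carry? It carries the chlorine, and it is joined to two further labelled carbons. One is C5, a methylene end with a double bond to C3. The other is C8, the aldehyde carbon, which carries one hydrogen and a double bond to O6. Read along the chain and you have O6, C8, C3, C5: four atoms and two double bonds, with the single bond C3-C8 between them.

Now the other molecule, `[CH:7]1=[CH:2]OCC1`. You see a five-membered ring with one oxygen in it and one double bond, C2-C7. Which end is which? C2 is bonded to the ring oxygen, and C7 is bonded to a ring methylene group. Each of the two carries one hydrogen. The two remaining ring carbons are methylene groups, and none of their bonds changes.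

What has to happen to get from left to right? Look at `Cl[C:3]1=[CH:8][O:6][C@H:7]2CCO[C@H:2]2[CH2:5]1`. There C5 is bonded to C2, and O6 is bonded to C7. The methylene end of the chain has gone to the carbon bearing the ring oxygen, and the carbonyl oxygen has gone to the carbon bearing the ring methylene group. Those are the two bonds that form. They close a new six-membered ring, fused to the old five-membered ring along C2-C7. The chlorine stays on C3, and C5 ends as a methylene group in the new ring. The product holds two ring oxygens: O6 in the new ring and the original oxygen in the five-membered ring.

At the saddle point the reacting atoms C5, C2, C7, O6, C8 and C3 form a ring of six atoms, and the shape is endo.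

No structure was relaxed in a solvent: each number there rests on single points at the gas-phase geometries and is set against the gas phase; energies are electronic, at B3LYP-D3(BJ)/def2-SVP, the barrier counted from the complex of the two partners; 0.5 kcal/mol or less counts as about the same.

The calculation gives this step a barrier of 23.7 kcal/mol in the gas phase.

Acetonitrile lowers the barrier by 0.8 kcal/mol in the conductor-like model and lowers it by 1.0 kcal/mol in SMD.

Toluene lowers the barrier by 0.4 kcal/mol in the conductor-like model and lowers it by 0.4 kcal/mol in SMD: both count as about the same as in the gas phase.

Between the two solvents in the conductor-like model the barrier differs by 0.4 kcal/mol, which counts as about the same.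

The charges are IAO charges.

The labelled atoms are the carbons C2, C3, C5, C7 and C8 and the oxygen O6 as drawn: C5-C2 forms, O6-C7 forms, C3-C8 rises to a double bond, C5-C3 drops to a single bond, C8-O6 drops to a single bond, and C2-C7 drops to a single bond.

The labelled atoms bear 0.17 e less charge, whatever its sign, at the transition state than at the reactant end of the path.

In every 100 steps computed alike whose labelled atoms bear over 0.10 e less charge, signs aside, at the transition state, acetonitrile in the conductor-like model lowers the barrier in 31, raises it in 32 and leaves it about the same in 37: this step belongs to the 31 with the lower barrier; in SMD acetonitrile lowers this step's barrier.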